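Note to self, reading the drawing: in `C[c:6]1[n:5][n:7][cH:2][n:9][n:1]1.O=C[CH:10]=[CH2:11]>>C[C@:6]12[N:5]=[N:7][C@H:2]([N:9]=[N:1]1)[C@@H:10](C=O)[CH2:11]2` C6 carries a methyl group and C2 a hydrogen, while C10 carries the aldehyde group and C11 is a methylene end. As drawn, from left to right, this step is a Diels-Alder reaction of an azine with an alkene. The azine is a methyltetrazine, one six-membered ring running C6, N5, N7, C2, N9, N1, with its two carbons opposite each other and a pair of nitrogens on each side between them. Its partner is acrolein, with C11-C10 as the double bond and the aldehyde carbon attached at C10. The product side is one bicyclic molecule, with C6 and C2 as the bridgeheads and three bridges of two atoms each between them: N5 and N7, N1 and N9, C11 and C10. Two bonds form, C6-C11 and C2-C10. No bond between two atoms is gone outright. C11-C10 drops to a single bond. In the old ring, C6-N1, C6-N5, N7-C2 and N9-C2 each drop to a single bond, and N1-N9 and N5-N7 each rise to a double bond. The neighbours of C6 are now the methyl carbon, N1, N5 and C11; those of C2 are the hydrogen, N7, N9 and C10. Each reaction energy is taken between the separate, relaxed molecules of the two sides; both levels are run on one set of geometries, from B3LYP-D3(BJ)/def2-SVP; the energies are electronic, in the gas phase. This step's reaction energy reads -19.6 kcal/mol at B3LYP-D3(BJ)/def2-SVP and -23.0 kcal/mol at ωB97M-V/def2-TZVP: a shift of -3.4 kcal/mol. In this class, with 586 steps counted, the median shift is -3.8 kcal/mol, with eight of ten between -5.1 kcal/mol and -2.7 kcal/mol; this step is among those counted and lies inside that span. On a further step of the class, the reaction energy at ωB97M-V/def2-TZVP is estimated as the one at B3LYP-D3(BJ)/def2-SVP less 3.8 kcal/mol, usually to within 1.3 kcal/mol (how far the span above reaches from its median); that margin is on the change of level alone. For this step the rule yields -19.6 kcal/mol less 3.8 kcal/mol, that is -23.4 kcal/mol; the calculation at ωB97M-V/def2-TZVP has -23.0 kcal/mol; 0.4 kcal/mol apart, inside the margin.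

How often such an estimate holds was counted on some computed cases of the class; for further cases it may hold less often.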